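Which bonds have to be made and broken, atom label by atom label, in `COC(OC)/[N:7]=[C:5](\C)[N:1]=[N+:3]=[N-:2]>>COC(OC)[n:7]1[c:5](C)[n:1][n:3][n:2]1`? The step drawn here, read from left to right, is an azide-tetrazole ring closure. On the left stands one open-chain molecule, which holds an azide chain of three nitrogens. That chain starts at N1, has a formal plus charge on N3 and ends in N2, which has a formal minus charge. The atoms in line on the left are N7, C5, N1, N3 and N2, and the two ends of that line are the atoms that meet. N7-N2 is the new bond. No bond is lost outright, and nothing leaves the molecule. On the right stands again one molecule, a five-membered ring of four nitrogens and one carbon, drawn with no formal charges. Written out with localised double bonds, the ring shows two further changes at C5: N7-C5 drops to a single bond, and C5-N1 rises to a double bond; in the former azide chain, N1-N3 drops to a single bond. As for what sits at the reacting atoms, N7 carries a carbon bearing two methoxy groups and one hydrogen, and C5 carries a methyl group. Both reaction energies are taken between the reactant and the product, each at its lowest located minimum, the reactant side's energy being taken off the product side's; the class is one in which one molecule becomes another; energies, geometries and harmonic frequencies alike come from B3LYP-D3(BJ)/def2-SVP, gas phase; each species counts as an ideal gas at 1 atm, 298.15 K. This step has an electronic reaction energy of -14.1 kcal/mol; in free energy it stands at -11.7 kcal/mol: a correction of +2.4 kcal/mol. +1.5 kcal/mol is the entropy term by itself: with the count of molecules unchanged, translation carries over and rotation nearly so; the rest of the correction, +0.9 kcal/mol, is zero-point energy and thermal enthalpy. Leaving the class aside and counting all 14,077 computed steps in which one molecule becomes another, none larger than 26 non-hydrogen atoms, the correction has a median of 0.0 kcal/mol, and four in five lie between -1.7 kcal/mol and +2.8 kcal/mol; so a step of no known class is estimated by its electronic reaction energy unchanged, with 2.8 kcal/mol as the margin. Within the class, over 401 counted steps, the correction has its median at +2.2 kcal/mol; +1.9 kcal/mol to +2.7 kcal/mol holds four of five; the step told here stands inside that range. To estimate the reaction energy in free energy of a further step of this class, add 2.2 kcal/mol to its electronic reaction energy and allow 0.5 kcal/mol, as far as that range reaches from the median; neither margin says how accurate a reaction energy is at this level: each measures the spread of the correction. This step by the coarser rule: -14.1 kcal/mol unchanged, against -11.7 kcal/mol from the calculation, a gap of 2.4 kcal/mol, inside that rule's margin of 2.8 kcal/mol. The class's rule, worked likewise: -14.1 kcal/mol plus 2.2 kcal/mol gives -11.9 kcal/mol, 0.2 kcal/mol from the computed -11.7 kcal/mol, inside the class's margin of 0.5 kcal/mol; of the two the class's rule lands nearer.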